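The question is how high the barrier of the step `C[C:9]1=[CH:4][CH:2]=[CH:1]CC1.COC(=O)[C:7]#[C:5]C(F)(F)F>>COC(=O)[C:7]1=[C:5](C(F)(F)F)[C@H:1]2CC[C@:9]1(C)[CH:4]=[CH:2]2` lies, how long C1-C5 and C9-C7 are at its transition state, and what that transition state looks like.

The forecaster saw the structures and was told which bonds change; it saw no number of the calculation.

The step drawn here, read from left to right, is a Diels-Alder reaction with an alkyne as the dienophile.

Turning an acyl group about its bond to the alkyne carbon can give more than one saddle point, and only one of them is given here, so its barrier is not shown to be the lowest; in a check of twelve reactions of ester and ketone alkynes (b3lyp-d3bj with def2-svp, three starts each, one group turned) two or three were found, the next about as high as the lowest on ten.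

Partner A is `C[C:9]1=[CH:4][CH:2]=[CH:1]CC1`, which bears C1, C2, C4 and C9, and partner B is `COC(=O)[C:7]#[C:5]C(F)(F)F`, which bears C5 and C7.

The drawing can be read directly. Partner A is a six-membered ring in which C9, C4, C2 and C1 carry the two conjugated double bonds, while two methylene groups close the ring between C1 and C9. A methyl group stands on C9. Partner B is an alkyne with the ester group on C7 and the trifluoromethyl group on C5. As drawn, C9-C7 and C1-C5 form. C4-C2 rises to a double bond, while C9-C4 and C2-C1 drop to a single bond. The triple bond C7-C5 drops to a double bond.

From these structures the forecaster began with the two ends of the diene. The forecaster reasoned that the methyl group on C9 would push electron density toward C1. It reasoned that C1 would then be the more nucleophilic end. On the alkyne, the forecaster argued that the ester group would pull density from the remote carbon C5. It thought that the trifluoromethyl group would make C5 the more electrophilic carbon still. The forecaster concluded that C1 with C5 would be the best match, and that this bond should be well advanced at the transition state. The forecaster judged that the methyl group on C9 would hold back C9-C7, and that this bond would stay considerably longer.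

For the barrier, the forecaster reasoned that the groups on the alkyne would lower its empty orbital, and that the methyl group would raise the filled orbital of the diene. It also thought that an alkyne would be somewhat less reactive than a comparable alkene. From these considerations the forecaster inferred a figure for the barrier. The forecaster judged that one bond clearly forming and the other only beginning would make a central transition state.

Now the calculation. The saddle point has a single imaginary frequency of 349i cm-1, and the path has a single stage. At the transition state the reacting atoms form a ring of six atoms.

The optimised structure has a C1-C5 distance of 2.04 Å at the transition state. The forecast of 2.15 Å for C1-C5 came out 0.11 Å too long, which counts as a hit.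

Across the ring, the other new bond stands at a C9-C7 distance of 2.77 Å. The forecast of 2.45 Å for C9-C7 came out 0.32 Å too short.

For scale, the path ends with a C1-C5 distance of 1.52 Å at the product end of the path and a C9-C7 distance of 1.54 Å.

How far the bonds have come is the next matter. Charges are IAO charges and bond orders are Wiberg bond orders in the IAO basis, at B3LYP-D3(BJ)/def2-SVP. The new bonds carry C1-C5 with a bond order of 0.40 at the transition state and C9-C7 with a bond order of 0.13. Within the ring of partner A stand C4-C2 with a bond order of 1.31, C9-C4 with a bond order of 1.56 and C2-C1 with a bond order of 1.43. The alkyne unit has C7-C5 with a bond order of 2.34.

C1-C5 stands at 40% of its change in bond order, and C9-C7 stands at 14% of its change in bond order. The two forming bonds have made 27% of their change in bond order on average. The blind forecast that the transition state would be central does not hold: this is an early transition state.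

At the transition state, C1-C5 is further along than C9-C7, with a synchronicity of 0.50 at the transition state. As for the sequence, along the path C1-C5 changes before C9-C7. In the motion across the saddle point, C1-C5 makes up 93% of the stretching of the two forming bonds in the imaginary mode, and C9-C7 makes up 7% of the stretching of the two forming bonds in the imaginary mode.

The frontier orbitals come next: the gap from the HOMO of partner A to the LUMO of partner B at B3LYP-D3(BJ)/def2-SVP, 3.5 eV, is smaller than the gap from the HOMO of partner B to the LUMO of partner A at B3LYP-D3(BJ)/def2-SVP, 7.7 eV. On charge, partner A has given up 0.27 e of charge at the transition state, and partner B has taken up 0.27 e of charge at the transition state.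

That leaves the energies. Energies are given in electronic energy at ωB97M-V/def2-TZVP//B3LYP-D3(BJ)/def2-SVP in the gas phase and a barrier is counted from the separated molecules, unless something else is named. The 13.3 kcal/mol of electronic energy to distort partner A, the 12.8 kcal/mol of electronic energy to distort partner B and the electronic interaction energy of -24.1 kcal/mol between them add up to the barrier of 2.0 kcal/mol in electronic energy above the separated molecules at B3LYP-D3(BJ)/def2-SVP in the gas phase.

Between the two ends of the step lies a reaction energy of -61.8 kcal/mol at ωB97M-V/def2-TZVP//B3LYP-D3(BJ)/def2-SVP in the gas phase, in electronic energy, between the separate, relaxed molecules of the two sides.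

The step itself comes with a barrier of 10.3 kcal/mol at ωB97M-V/def2-TZVP//B3LYP-D3(BJ)/def2-SVP in the gas phase, in electronic energy, above the separated molecules. The blind forecast of 18.0 kcal/mol for the barrier in electronic energy above the separated molecules at ωB97M-V/def2-TZVP//B3LYP-D3(BJ)/def2-SVP in the gas phase came out 7.7 kcal/mol too high.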